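At the reactant end of the path, every bond is as drawn on the left of the reaction `C1CC[CH:5]=[N+:2]([O-:6])C1.FC(F)(F)[C:9]#[N:8]>>FC(F)(F)[C:9]1=[N:8][C@H:5]2CCCC[N:2]2[O:6]1`. As drawn, from left to right, this step is a 1,3-dipolar cycloaddition of a nitrone to a nitrile.

The nitrone is a six-membered ring made of N2, C5 and four methylene carbons. N2 carries a formal positive charge and is joined to C5 by a double bond. O6 is bonded to N2 alone and carries a formal negative charge. C5 bears one hydrogen and, on its other side, one of the ring's methylene groups; a second methylene group sits on N2. In the other molecule, N8 is joined to C9 by a triple bond and carries no further group, while C9 bears the trifluoromethyl group, with its three fluorines on the carbon next to C9.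

Read across the arrow, two bonds form: C5-N8 joins the ring carbon of the nitrone to the nitrogen of the nitrile, and O6-C9 joins the oxygen of the nitrone to the carbon of the nitrile. No bond is drawn as breaking. C5-N2 drops to a single bond. N8-C9, a triple bond on the left, is a double bond on the right. O6-N2 is drawn as a single bond on both sides, and the product carries no formal charges.

The product keeps the six-membered ring and has a second ring, of five members, running through N2, O6, C9, N8 and C5; the two rings share C5-N2. C9 keeps the trifluoromethyl group and is now bonded to O6 as well as to N8. C5 keeps its hydrogen and is drawn with a defined configuration. N2 has three single bonds, to C5, to O6 and to its methylene group.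

The drawings fix the two ends of this path and leave open the progress of C5-N8 and O6-C9 between them. At the saddle point, C5, N2, O6, C9 and N8 form a ring of five atoms.

At B3LYP-D3(BJ)/def2-SVP in the gas phase: electronic energies, counted from the complex of the two partners; a bond's progress is the share made of its change in Wiberg bond order between the path's two ends. The step has a barrier of 10.4 kcal/mol and a reaction energy of -21.4 kcal/mol. The saddle point in numbers: C5-N8 2.18 Å (bond order 0.33) and O6-C9 1.71 Å (bond order 0.55). At the saddle point the two forming bonds have come 40% of their way on the mean; its class, 57 steps computed alike, has a median of 40%, with eight of ten from 36% to 42%: this step lies inside that span. Halved at the median of their reaction energies, -16.6 kcal/mol, these steps show a median of 39% at the saddle points of the more downhill half and of 41% in the other half: in this class the bonds have come less far at the saddle points of the more downhill steps; this step is of the more downhill half. Beside two other classes computed alike, from the most downhill on, each with its median reaction energy and the median of how far the bonds have come at its saddle points: 281 steps of the kind a 1,3-dipolar cycloaddition of a nitrile imine to an alkene: -56.1 kcal/mol, 23%; this step's own class, 57 steps: -16.6 kcal/mol, 40%; 386 steps of the kind a cheletropic loss of carbon monoxide from a cyclic ketone to a diene: +28.9 kcal/mol, 58%. On a next step of this step's class allow for 4 points to either side of the class's median: eight of ten or more of its steps lie within that; less far the more downhill that next step is.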